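A: Start with the groups next to the metal in this step: `[Rh+2:6]<-1<-2<-3<-4(<-[c]5(C)[c]1(C)[c]2([c]4(C)[c-]35C)C)([O:3]C(=[O:4])C(C)(C)C)<-[n:2]1c(cc2cccnc2c1-c1[cH:5]ccc(c1)F)[C@H]1CC[C@H](C(=O)O)CC1>>[Rh+2:6]1<-2<-3<-4<-5(<-[O:3]=C(C(C)(C)C)[OH:4])(<-[n:2]6c(cc7c(c6-c6cc(cc[c:5]61)F)nccc7)[C@H]1CC[C@@H](CC1)C(O)=O)<-[c]1(C)[c]2(C)[c-]3([c]4(C)[c]51C)C`

B: The ligands of Rh6 at the start include pentamethylcyclopentadienyl and pivalate. N2 of the fused ring system sits on Rh6 as well, and the carbon beside N2 carries the fluorinated aryl ring that holds C5. A cyclohexane ring with a carboxylic acid hangs from the other carbon beside N2.

A: The drawing omits it, but at the start C5 is in contact with Rh6.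

B: The step is a carbon-hydrogen cleavage at rhodium in which a bound carboxylate takes the hydrogen.

A: By the drawing, Rh6-C5 and H5-O4 form, and C5-H5 breaks.

B: Both energies and geometries were taken from the neural network potential OrbMol v2.

A: The complex holds one positive charge, and no counterion was included.

B: The other steps of the cycle were not calculated.

A: The forecaster saw the kind of step, the drawing and a short note on the start, and no number. It pictured a crowded cationic piano stool, with N2 anchoring the aryl group, and reasoned that much of the cost of bringing the arene in had already been paid. It took pivalate to be held through O3 alone, leaving O4 free to reach for H5 as Rh6 closed on C5 in a concerted saddle. It argued that the positive charge and the strongly basic pivalate helped, while the barrier still had to pay for turning the aryl group towards the plane of the fused ring against its crowded neighbours. It set aside the fluorine as a minor influence and the distant cyclohexane acid as a spectator. It judged the step slightly downhill, thanks to a strong Rh6-C5 bond in the new metallacycle. At the saddle it pictured Rh6-C5 almost fully formed, C5-H5 well stretched and the proton roughly midway.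

B: Now the calculation. OrbMol v2 imitates ωB97M-V/def2-TZVPD, and a small network trained at this level on similar steps corrected its electronic energies.

A: The barrier is counted from the form with one free carboxylate arm, not from the chelate. Electronic energies contain no zero-point energy, and a hydrogen moves in this step.

B: Counting starts at the starting form, with gas-phase electronic energy.

A: The calculation finds a 9.1 kcal/mol barrier.

B: The barrier rests on one starting conformer.

A: The forecast of 13.0 kcal/mol for the barrier ended up 3.9 kcal/mol too high. And the two minima?

B: The second minimum sits 6.3 kcal/mol below the first. On end minus start the forecaster named -3.0 kcal/mol, which is 3.3 kcal/mol too high.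

A: How does the metal approach C5?

B: Before the step Rh6-C5 is 2.58 Å, at the transition state 2.19 Å, after the step 2.01 Å. For Rh6-C5 in the transition structure the forecast was 2.20 Å, 0.01 Å too long.

A: And the hydrogen on its way across?

B: Before the step C5-H5 is 1.08 Å, at the transition state 1.34 Å. On C5-H5 in the transition state the forecaster said 1.35 Å, which is 0.01 Å too long. H5-O4 is 1.29 Å in the transition structure and 0.98 Å after the step. The angle C5-H5-O4 is 170° in the transition structure.

A: What happens at the other atoms on Rh6?

B: Rh6-O3 runs from 2.05 Å before the step to 2.11 Å at the saddle point and to 2.16 Å after the step. Rh6-N2 is 2.16 Å at all three points. The angle N2-Rh6-C5 is 76° in the transition structure and 78° after the step. At the transition state the angle O3-Rh6-C5 comes to 97°.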